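`CC[C:6]#[N+:7][CH2-:5].C[C:9](C1OCCO1)=[CH2:2]`

I have two bonds to make, C6-C9 and C5-C2, and the whole step is drawn as `CC[C:6]#[N+:7][CH2-:5].C[C:9](C1OCCO1)=[CH2:2]>>CC[C:6]1=[N:7][CH2:5][CH2:2][C@@:9]1(C)C1OCCO1`. The step drawn here, read from left to right, is a 1,3-dipolar cycloaddition of a nitrile ylide to an alkene. I take the partners one at a time. The ylide is `[CH2-:5][N+:7]#[C:6]CC`. C5 is its methylene carbon and bears the formal negative charge, N7 bears the formal positive charge, and C6 bears the ethyl group. The alkene is `[CH2:2]=[C:9](C)C1OCCO1`. C2 is its terminal methylene carbon. C9 bears a methyl group and the ring with two oxygens. C5 has to bond to C2, and C6 has to bond to C9. No bond is drawn as breaking, C6-N7 drops from a triple to a double bond, and C9-C2 drops to a single bond. C9 ends up bonded to four carbons: C6, C2, the methyl carbon and the ring carbon between the two oxygens. The product `CCC1=NCC[C@@]1(C)C1OCCO1` holds two five-membered rings. That is my map of the structures, and I commit to it.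

Now I need my terms for the path. The level is B3LYP-D3(BJ)/def2-SVP in the gas phase, the energies are given in electronic energy and a barrier is counted from the complex of the two partners, unless something else is named. Bond orders are Wiberg bond orders in the IAO basis and charges are IAO charges.

I begin with two pairs of atoms, C6 with C9 and C5 with C2. 1% of the way along the stretch of the path in which the bonds change, the electronic energy at B3LYP-D3(BJ)/def2-SVP in the gas phase lies 5.8 kcal/mol above the complex of the two partners; C6-C9 measures 2.79 Å (bond order 0.05), C5-C2 measures 3.04 Å (0.05).

Where does the transition state lie? The transition state comes at 39% of the stretch of the path in which the bonds change.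

How high does it stand? I take a barrier of 8.8 kcal/mol in electronic energy above the complex of the two partners at B3LYP-D3(BJ)/def2-SVP in the gas phase. Right beside it I set a barrier of 9.6 kcal/mol in electronic energy above the complex of the two partners at ωB97M-V/def2-TZVP//B3LYP-D3(BJ)/def2-SVP in the gas phase.

What do C6-C9 and C5-C2 measure at that point? 39% of the way along the stretch of the path in which the bonds change, the electronic energy at B3LYP-D3(BJ)/def2-SVP in the gas phase lies 8.8 kcal/mol above the complex of the two partners; C6-C9 measures 2.45 Å (bond order 0.20), C5-C2 measures 2.52 Å (0.23).

How far have the two forming bonds come there, on the scale of bond order? At the transition state the two forming bonds stand, on average, at 22% of their change in bond order; under 40% counts as early and over 60% as late, so it is early; the per cent of the stretch measures something else, the place on the way.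

I move on along the path and watch C6-C9 and C5-C2 once again. 51% of the way along the stretch of the path in which the bonds change, the electronic energy at B3LYP-D3(BJ)/def2-SVP in the gas phase lies 6.9 kcal/mol above the complex of the two partners; C6-C9 measures 2.33 Å (bond order 0.34), C5-C2 measures 2.33 Å (0.41). From the point at 51% of that stretch the energy has 71.9 kcal/mol yet to fall to the minimum at the product end of the path. The step as a whole comes to a -65.0 kcal/mol reaction energy in electronic energy between the minima at the two ends of the path at B3LYP-D3(BJ)/def2-SVP in the gas phase. For steps of this kind the more reliable ωB97M-V/def2-TZVP puts the reaction energy about 8 kcal/mol lower than B3LYP-D3(BJ)/def2-SVP does, which would make it about -73 kcal/mol for this step.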